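The question is how high the barrier of this step stands and what the quoted number depends on: `Cl[C:9]1=[CH:6][CH:3]=[CH:8]C1.CC(=O)OC[CH:2]=[O:1]>>CC(=O)OC[C@@H:2]1[C@H:8]2C[C@:9](Cl)([CH:6]=[CH:3]2)[O:1]1`. C9 carries the chlorine and sits at one end of the diene C9=C6-C3=C8. C8, at the other end, carries a hydrogen, and a methylene group joins C8 to C9 to close a five-membered ring. On the other partner, C2 is the aldehyde carbon, double-bonded to O1 and bearing a hydrogen and the acetoxymethyl group. Two bonds form, C8-C2 and C9-O1. C3-C6 rises to a double bond, while C8-C3, C6-C9 and C2-O1 each drop to a single bond. As drawn, from left to right, this step is a hetero-Diels-Alder reaction of a diene with a heterodienophile. The reacting atoms form a ring of six atoms at the transition state, which is endo with the acetoxymethyl group as reference.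

The forecaster reasoned that the strong, polarised carbon-oxygen pi bond made the aldehyde a poor partner next to an activated alkene. It thought that the ester group would help a little by lowering the acceptor orbital of the carbonyl. The forecaster judged that the locked ring of the diene would keep the penalty at the transition state small. The barrier was expected to stand above that of an all-carbon reaction of this diene. The forecaster reasoned that two pi bonds would become two sigma bonds at a moderate gain in energy. It argued that the lost carbon-oxygen pi bond and the bridged framework would limit that gain. Lone-pair donation into the carbon-chlorine antibond at C9 was expected to push the product a little lower.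

Unless the sentence names something else, read every energy as electronic energy at ωB97M-V/def2-TZVP on geometries from B3LYP-D3(BJ)/def2-SVP in the gas phase and every barrier as measured from the separated molecules. The calculation arrives at a barrier of 17.3 kcal/mol above the separated molecules, in electronic energy at ωB97M-V/def2-TZVP//B3LYP-D3(BJ)/def2-SVP in the gas phase. The blind forecast of 23.0 kcal/mol for the barrier in electronic energy above the separated molecules at ωB97M-V/def2-TZVP//B3LYP-D3(BJ)/def2-SVP in the gas phase was 5.7 kcal/mol too high.

The same saddle point can be quoted at other levels. Keeping the structures of the saddle point and of the minima on both sides as B3LYP-D3(BJ)/def2-SVP gave them, the barrier in electronic energy above the separated molecules in the gas phase is 13.1 kcal/mol at B3LYP-D3(BJ)/def2-SVP, 17.0 kcal/mol at B3LYP-D3(BJ)/def2-TZVP, 14.8 kcal/mol at M06-2X/6-31G(d) and 17.3 kcal/mol at ωB97M-V/def2-TZVP. Seen as a shift, going from B3LYP-D3(BJ)/def2-SVP to B3LYP-D3(BJ)/def2-TZVP//B3LYP-D3(BJ)/def2-SVP, in electronic energy in the gas phase, raises the barrier, counted from the separated molecules, by 3.9 kcal/mol. In the same way, going from B3LYP-D3(BJ)/def2-SVP to M06-2X/6-31G(d)//B3LYP-D3(BJ)/def2-SVP, in electronic energy in the gas phase, raises the barrier, counted from the separated molecules, by 1.7 kcal/mol.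

The step has a reaction energy that comes to -15.2 kcal/mol between the separate, relaxed molecules of the two sides, in electronic energy at ωB97M-V/def2-TZVP//B3LYP-D3(BJ)/def2-SVP in the gas phase. The blind forecast of -18.0 kcal/mol for the reaction energy in electronic energy between the separate, relaxed molecules of the two sides at ωB97M-V/def2-TZVP//B3LYP-D3(BJ)/def2-SVP in the gas phase was 2.8 kcal/mol too low. The path shows a reaction energy that comes to -10.5 kcal/mol between the minima at the two ends of the path, in electronic energy at ωB97M-V/def2-TZVP//B3LYP-D3(BJ)/def2-SVP in the gas phase. The calculation also gives a reaction energy that comes to -5.6 kcal/mol between the minima at the two ends of the path, in electronic energy at B3LYP-D3(BJ)/def2-SVP in the gas phase.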